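The groups around the reacting atoms can be read from `COC(=O)C[N+:9](=[CH2:5])[O-:7].COCC[C:1]#[CH:6]>>COCC[C:1]1=[CH:6][CH2:5][N:9](CC(=O)OC)[O:7]1`. On the left, N9 carries O7, the methylene end C5 and a second methylene group that bears the methyl ester. In the alkyne, C6 is the terminal carbon with its hydrogen, and C1 carries the two-carbon chain that ends in the methoxy group. Two bonds form, C5-C6 and O7-C1. The product has a five-membered ring built from C1, C6, C5, N9 and O7, and C5-N9 drops to a single bond while C1-C6 drops from a triple to a double bond. The step drawn here, read from left to right, is a 1,3-dipolar cycloaddition of a nitrone to an alkyne.

The saddle point, where the reacting atoms form a ring of five atoms, and the minima on both sides were optimised at B3LYP-D3(BJ)/def2-SVP. Every other level discussed here is a single point on those geometries. How high is the barrier at the geometry's own level, and how far does the number differ from one level to the next? What happens to the reaction energy across the same levels?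

For the starting values, what follows is electronic energy at B3LYP-D3(BJ)/def2-SVP in the gas phase, with each barrier counted from the separated molecules, wherever nothing else is named. The calculation places the step at a barrier of 2.5 kcal/mol in electronic energy above the separated molecules at B3LYP-D3(BJ)/def2-SVP in the gas phase. The reaction itself stands at a reaction energy that comes to -56.7 kcal/mol in electronic energy between the separate, relaxed molecules of the two sides at B3LYP-D3(BJ)/def2-SVP in the gas phase.

The first change touches the basis set and keeps the functional, and this single point yields a barrier of 9.2 kcal/mol in electronic energy above the separated molecules at B3LYP-D3(BJ)/def2-TZVP//B3LYP-D3(BJ)/def2-SVP in the gas phase. The whole step registers a reaction energy that comes to -46.8 kcal/mol in electronic energy between the separate, relaxed molecules of the two sides at B3LYP-D3(BJ)/def2-TZVP//B3LYP-D3(BJ)/def2-SVP in the gas phase. What is the shift against the starting value? In electronic energy in the gas phase, the change from B3LYP-D3(BJ)/def2-SVP to B3LYP-D3(BJ)/def2-TZVP//B3LYP-D3(BJ)/def2-SVP raises the barrier, counted from the separated molecules, by 6.7 kcal/mol.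

One further level in the B3LYP family returns a barrier of 11.9 kcal/mol in electronic energy above the separated molecules at B3LYP/6-31G(d)//B3LYP-D3(BJ)/def2-SVP in the gas phase. For the whole step it has a reaction energy that comes to -49.4 kcal/mol in electronic energy between the separate, relaxed molecules of the two sides at B3LYP/6-31G(d)//B3LYP-D3(BJ)/def2-SVP in the gas phase. How large is the shift this time? In electronic energy in the gas phase, the change from B3LYP-D3(BJ)/def2-SVP to B3LYP/6-31G(d)//B3LYP-D3(BJ)/def2-SVP raises the barrier, counted from the separated molecules, by 9.4 kcal/mol.

A second functional now enters, with two basis sets. The first of these single points brings a barrier of 8.6 kcal/mol in electronic energy above the separated molecules at M06-2X/6-311+G(d,p)//B3LYP-D3(BJ)/def2-SVP in the gas phase. Beside it stands a reaction energy that comes to -53.8 kcal/mol in electronic energy between the separate, relaxed molecules of the two sides at M06-2X/6-311+G(d,p)//B3LYP-D3(BJ)/def2-SVP in the gas phase. And the shift? In electronic energy in the gas phase, the change from B3LYP-D3(BJ)/def2-SVP to M06-2X/6-311+G(d,p)//B3LYP-D3(BJ)/def2-SVP raises the barrier, counted from the separated molecules, by 6.1 kcal/mol.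

The other basis set brings a barrier of 10.6 kcal/mol in electronic energy above the separated molecules at M06-2X/def2-TZVP//B3LYP-D3(BJ)/def2-SVP in the gas phase. For the reaction it has a reaction energy that comes to -52.1 kcal/mol in electronic energy between the separate, relaxed molecules of the two sides at M06-2X/def2-TZVP//B3LYP-D3(BJ)/def2-SVP in the gas phase. That leaves one last shift to state: in electronic energy in the gas phase, the change from B3LYP-D3(BJ)/def2-SVP to M06-2X/def2-TZVP//B3LYP-D3(BJ)/def2-SVP raises the barrier, counted from the separated molecules, by 8.1 kcal/mol.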